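`CCOC(=O)/[CH:1]=[CH:5]/[CH2:4][O:6][C:8](SC)=[S:3]`

Six atoms make up the ring in which the bonds change: S3, C8, O6, C4, C5 and C1, as labelled in `CCOC(=O)/[CH:1]=[CH:5]/[CH2:4][O:6][C:8](SC)=[S:3]>>CCOC(=O)[C@H:1]([CH:5]=[CH2:4])[S:3][C:8](SC)=[O:6]`. The step drawn here, read from left to right, is a [3,3] rearrangement of an O-allylic thiono compound to the S-allylic thiolo compound, drawn as one step.

Reading the two sides against each other, S3-C1 forms and O6-C4 breaks. Around the ring, C8-O6 rises to a double bond and S3-C8 drops to a single bond, while C4-C5 rises to a double bond and C5-C1 drops to a single bond. The ester group sits on C1, the carbon that receives sulfur. The methylthio group sits on C8, the carbon that stays bonded to both S3 and O6.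

Does anything stand between the two ends, an intermediate with a life of its own? In the calculation, the path runs in one stage, over a saddle point with a single imaginary frequency of 337i cm-1. The ring at that saddle point has the boat shape.

How far has each of the two bonds travelled at that point? By bond order is meant the Wiberg bond order in the IAO basis, by charge the IAO charge, at B3LYP-D3(BJ)/def2-SVP. The optimised structure has S3-C1 at 2.64 Å and O6-C4 at 1.96 Å at the transition state. Beside these stand O6-C4 measuring 1.44 Å at the reactant end of the path and S3-C1 measuring 1.85 Å at the product end of the path. In terms of bonding, O6-C4 has covered 57% of the way to its product bond order at the transition state, and S3-C1 has covered 27% of the way to its product bond order. As for the sequence, along the path O6-C4 changes before S3-C1.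

Which bond carries the motion across the saddle point? O6-C4 makes up 79% of the stretching of the two forming and breaking bonds in the imaginary mode, and S3-C1 makes up 21% of the stretching of the two forming and breaking bonds in the imaginary mode.

What becomes of the charge on the oxygen as its bond to C4 stretches? The calculation places -0.30 e on O6 at the reactant end of the path and -0.39 e on O6 at the transition state.

Where, then, does the saddle point lie between reactant and product? The two forming and breaking bonds have made 42% of their change in bond order on average, and this is a central transition state.

How high is the climb to this structure? What follows is electronic energy at ωB97M-V/def2-TZVP on geometries from B3LYP-D3(BJ)/def2-SVP in the gas phase, with each barrier counted from the reactant at its lowest located minimum, wherever nothing else is named. The calculation gives a barrier that comes to 32.5 kcal/mol above the reactant at its lowest located minimum, in electronic energy at ωB97M-V/def2-TZVP//B3LYP-D3(BJ)/def2-SVP in the gas phase.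

Does a surrounding medium move the barrier? The barrier, counted from the reactant at its lowest located minimum, moves by 0.7 kcal/mol on the way from the gas phase into the SMD (solvation model based on density) continuum model of acetonitrile, at B3LYP-D3(BJ)/def2-SVP, in electronic energy: the two values count as about the same.

Where does the step end, once sulfur is bonded to C1 and the new carbonyl group stands at C8? The step closes with a -9.4 kcal/mol reaction energy between the reactant and the product, each at its lowest located minimum, in electronic energy at ωB97M-V/def2-TZVP//B3LYP-D3(BJ)/def2-SVP in the gas phase.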